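On seeing the two structures, the forecaster thought of a ring closure in which a three-atom unit adds across a double bond. What is drawn is plain enough: partner A is `C[CH:9]=[N+:5]=[N-:3]`, which bears N3, N5 and C9, and partner B is `[CH2:7]=[C:2](C)C`, which bears C2 and C7. In the product `C[C@@H:9]1[CH2:7][C:2](C)(C)[N:3]=[N:5]1` these five atoms make up a five-membered ring, with the two methyl groups of partner B on the carbon next to nitrogen and the methyl group of partner A on the carbon at the other side of the nitrogen pair. Two new bonds are needed for that. C9-C7 forms between the carbon end of partner A and the methylene end of partner B. N3-C2 forms between the outer nitrogen and the carbon that carries the two methyl groups.

The forecaster reasoned that C7 is the open end of the alkene and that the carbon end of partner A would reach it easily. It expected the carbon-carbon distance to be the shorter of the two at the saddle point. The forecaster argued that the two methyl groups on C2 should push the nitrogen away, so the nitrogen-carbon distance was expected to be the longer one. On the height of the climb, the forecaster thought that an alkene without any activating group would react slowly with a partner it judged only moderately reactive. The forecaster assumed that bringing two molecules into a closed arrangement would add a further cost in free energy. The forecaster concluded that the saddle point should come early, since it pictured both new contacts as still beyond bonding range.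

Now to the computed geometry, where the reacting atoms form a ring of five atoms. The optimised saddle point has C9-C7 measuring 2.25 Å at the transition state, against C9-C7 measuring 1.54 Å at the product end of the path. For this carbon-carbon contact, the blind forecast of 2.20 Å for C9-C7 at the transition state was 0.05 Å too short, which counts as a hit. The other new contact appears as N3-C2 measuring 2.32 Å, and the finished ring has N3-C2 measuring 1.51 Å at the product end of the path. The blind forecast of 2.55 Å for N3-C2 at the transition state was 0.23 Å too long.

Distances say only so much about how much bonding there is, and bond orders speak to that directly. A word on terms: by bond order is meant the Wiberg bond order in the IAO basis, by charge the IAO charge, at B3LYP-D3(BJ)/def2-SVP. In the calculation, C9-C7 stands at 34% of its change in bond order at the transition state, and N3-C2 stands at 28% of its change in bond order. Over the pair, the two forming bonds have made 31% of their change in bond order on average. The bonds already present are touched as well: C9-N5 and C7-C2 go from double to single bonds over the reaction, and the saddle point shows C7-C2 with a bond order of 1.58 and N5-N3 with a bond order of 2.26. As to where the saddle point lies on the way, the blind forecast that the transition state would be early holds: the transition state is early.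

What remains is the energy, and the convention comes before the values: unless something else is named, an energy here is a free energy (harmonic, 1 M) at ωB97M-V/def2-TZVP on geometries from B3LYP-D3(BJ)/def2-SVP in the gas phase, and a barrier is counted from the complex of the two partners. The cost can be split between the two molecules, and the 18.3 kcal/mol of electronic energy to distort partner A, the 6.9 kcal/mol of electronic energy to distort partner B and the electronic interaction energy of -13.0 kcal/mol between them add up to the barrier of 12.2 kcal/mol in electronic energy above the separated molecules at B3LYP-D3(BJ)/def2-SVP in the gas phase. Between the minima the ring closure comes with a reaction energy of -29.1 kcal/mol in free energy (harmonic, 1 M) between the minima at the two ends of the path at ωB97M-V/def2-TZVP//B3LYP-D3(BJ)/def2-SVP in the gas phase. The climb itself comes out as a barrier of 24.5 kcal/mol in free energy (harmonic, 1 M) above the complex of the two partners at ωB97M-V/def2-TZVP//B3LYP-D3(BJ)/def2-SVP in the gas phase. Set against that value, the blind forecast of 25.0 kcal/mol for the barrier in free energy (harmonic, 1 M) above the complex of the two partners at ωB97M-V/def2-TZVP//B3LYP-D3(BJ)/def2-SVP in the gas phase was 0.5 kcal/mol too high, which counts as a hit.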